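Student: When `C=C(C)C` and `O=CNO` combine to `CC(C)(C=O)CNO`, what happens to the bonds along the way, and how high is the climb?

Tutor: Let us begin with what the drawings show. With labels the reaction is `C[C:8](C)=[CH2:1].O=[CH:4][NH:2]O>>C[C:8](C)([CH:4]=O)[CH2:1][NH:2]O`. In the alkene, C8 carries two methyl groups and C1 is a plain methylene end. In the other partner, C4 is a formyl carbon: it bears one hydrogen and a doubly bonded oxygen, and it is attached to N2. N2 in turn bears one hydrogen and a hydroxyl group.

Now compare this with the product. C8 is bonded to the formyl carbon, so C8-C4 forms. C1 is bonded to the nitrogen, so C1-N2 forms. The formyl group and the nitrogen are no longer attached to each other, so N2-C4 breaks. C8-C1 drops to a single bond. The reacting atoms C8, C1, N2 and C4 make up a ring of four atoms at the transition state.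

That leaves several questions which the drawings alone do not settle. Where on the path does the transition state lie? Does the old bond give way along with the new carbon-carbon bond, or is there an order between them? And how high is the barrier?

Two conventions are needed. On the energies: unless something else is named, an energy here is an electronic energy at B3LYP-D3(BJ)/def2-SVP in the gas phase, and a barrier is counted from the complex of the two partners. On the bonds: by bond order is meant the Wiberg bond order in the IAO basis.

We walk from the reactant end. Look at the two gaps that are to be closed, and at the bond between the formyl carbon and the nitrogen. 3% into the stretch of the path in which the bonds change, the electronic energy at B3LYP-D3(BJ)/def2-SVP in the gas phase stands at 19.9 kcal/mol above the complex of the two partners; C8-C4 is 2.57 Å long (bond order 0.03), C1-N2 is 2.52 Å long (0.01), N2-C4 is 1.41 Å long (1.09).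

Next, go to the top of the profile and look at the same three distances and their bond orders. 39% into that stretch the energy stands at 51.6 kcal/mol; C8-C4 is 1.92 Å long (bond order 0.48), C1-N2 is 2.03 Å long (0.38), N2-C4 is 1.53 Å long (0.84).

Where, then, is the saddle point? In the calculation, the transition state comes at 39% of the stretch of the path in which the bonds change.

Do the changes in the new carbon-carbon bond and in the old bond go side by side? As for their sequence, along the path N2-C4 lags behind C8-C4.

Last, the height. The profile itself has a barrier in electronic energy above the complex of the two partners at B3LYP-D3(BJ)/def2-SVP in the gas phase that comes to 51.6 kcal/mol. An energy evaluated on the same geometries yields a barrier in electronic energy above the complex of the two partners at ωB97M-V/def2-TZVP//B3LYP-D3(BJ)/def2-SVP in the gas phase that comes to 53.5 kcal/mol.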